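On the reactant side stand two molecules: a diene with a methyl group on one inner carbon, and an aldehyde whose carbonyl carbon hangs on a cyclopropane ring.

With labels, the whole change is `C[C:5]([CH:9]=[CH2:7])=[CH2:2].C1CC1[CH:8]=[O:1]>>C[C:5]1=[CH:9][CH2:7][O:1][C@H:8](C2CC2)[CH2:2]1`. The bonds C2-C8 and C7-O1 form, and a six-membered ring holding one oxygen closes.

By name, partner A is `[CH2:7]=[CH:9][C:5](=[CH2:2])C`, which bears C2, C5, C7 and C9, and partner B is `[O:1]=[CH:8]C1CC1`, which bears O1 and C8.

For the carbonyl group and the diene carbons, where the path begins, the two partners lie side by side in one complex.

Reactant end of the path, transition state, product end: in that order, the Wiberg orders (IAO basis, at B3LYP-D3(BJ)/def2-SVP) of the bonds that change: C2-C8 0.00, 0.47, 0.98; C7-O1 0.01, 0.35, 0.97; C5-C9 1.07, 1.38, 1.86; C2-C5 1.86, 1.38, 1.01; C9-C7 1.92, 1.49, 1.02; C8-O1 1.88, 1.43, 0.94.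

The synchronicity at the transition state is 0.85: it is counted only over the bonds that form or break (C2-C8 and C7-O1), not over those that only change their order, and 1 would mean that all of them have gone through the same share of their change in bond order.

C2-C8 joins the methylene end next to the methyl-bearing carbon with the carbonyl carbon. C2-C8 makes up 63% of the stretching of the two forming bonds in the transition state's imaginary mode (555i cm-1): the largest share.

In e, and once more in the order reactant end of the path, transition state, product end, the labelled atoms bear these IAO charges, at B3LYP-D3(BJ)/def2-SVP: C2 -0.30, -0.30, -0.26; C5 0.02, 0.07, 0.02; C9 -0.14, -0.19, -0.19; C7 -0.29, -0.13, -0.04; C8 0.27, 0.18, 0.10; O1 -0.39, -0.45, -0.40.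

C7 is the other methylene end of the diene, the one whose neighbour C9 bears a hydrogen; in the product it sits beside the ring oxygen. Among the atoms of both partners, the largest shift toward positive charge among the labelled atoms on the way to the transition state is C7's: 0.16 e.

Seen over the whole diene with its methyl group, partner A as a whole bears a net charge of +0.19 e at the transition state: it has given up that much negative charge to the other partner.

Added up over the changing bonds that end at one atom, the Wiberg orders at the reactant end of the path, at the transition state and at the product end come to: C7 (C7-O1 and C9-C7): 1.93, 1.84, 1.99, at the transition state neither lowest nor highest by as much as 0.10.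

For the endo transition state, in which the reacting atoms form a ring of six atoms, the calculation gives a 27.9 kcal/mol barrier in electronic energy above the separated molecules at ωB97M-V/def2-TZVP//B3LYP-D3(BJ)/def2-SVP in the gas phase.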